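A: In `CC(=O)[N:4]1[CH:6]=[C:1](C2OCCO2)[CH2:2]1>>CC(=O)/[N:4]=[CH:6]/[C:1](C1OCCO1)=[CH2:2]` an acetyl group sits on N4 and a dioxolane ring sits on C1, while C2 is a methylene and C6 carries one hydrogen.

B: And the ring as drawn?

A: The reactant holds a four-membered ring with one nitrogen in it.

B: Then what has to change?

A: N4-C2 breaks, and the ring opens. C6-C1 drops to a single bond. N4-C6 rises to a double bond, and C1-C2 rises to a double bond. As drawn, from left to right, this step is a ring opening of N-acyl-2-azetines to N-acyl-1-azadienes.

B: How high is the barrier? Which kind of energy is meant, and from which point is it counted? What becomes of the number when the kind of energy changes?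

A: Energies are given in electronic energy at ωB97M-V/def2-TZVP//B3LYP-D3(BJ)/def2-SVP in the gas phase and a barrier is counted from the reactant at its lowest located minimum, unless something else is named. For this step the calculation finds a barrier of 37.6 kcal/mol in electronic energy above the reactant at its lowest located minimum at ωB97M-V/def2-TZVP//B3LYP-D3(BJ)/def2-SVP in the gas phase.

B: What happens once zero-point energy is included?

A: The step then shows a barrier of 35.9 kcal/mol in electronic energy with zero-point energy above the reactant at its lowest located minimum at ωB97M-V/def2-TZVP//B3LYP-D3(BJ)/def2-SVP in the gas phase.

B: What is the enthalpy of activation?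

A: The enthalpy of activation is the heat taken up at constant pressure in going from the reactant to the transition state. Here the saddle point stands at a barrier of 35.8 kcal/mol in enthalpy above the reactant at its lowest located minimum at ωB97M-V/def2-TZVP//B3LYP-D3(BJ)/def2-SVP in the gas phase.

B: And free energy?

A: The harmonic treatment yields a barrier of 36.1 kcal/mol in free energy (harmonic, 1 atm) above the reactant at its lowest located minimum at ωB97M-V/def2-TZVP//B3LYP-D3(BJ)/def2-SVP in the gas phase.

B: What about the treatment of the low modes?

A: With those modes handled separately, the step has a barrier of 36.0 kcal/mol in free energy (low modes after Grimme, 1 atm) above the reactant at its lowest located minimum at ωB97M-V/def2-TZVP//B3LYP-D3(BJ)/def2-SVP in the gas phase.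

B: How does that shift read at the level of the geometry?

A: The barrier, counted from the reactant at its lowest located minimum, falls by 1.6 kcal/mol when free energy (low modes after Grimme, 1 atm) takes the place of electronic energy at B3LYP-D3(BJ)/def2-SVP in the gas phase.

B: What of the standard state?

A: The harmonic treatment now yields a barrier of 36.1 kcal/mol in free energy (harmonic, 1 M) above the reactant at its lowest located minimum at ωB97M-V/def2-TZVP//B3LYP-D3(BJ)/def2-SVP in the gas phase. Its counterpart for the low modes is a barrier of 36.0 kcal/mol in free energy (low modes after Grimme, 1 M) above the reactant at its lowest located minimum at ωB97M-V/def2-TZVP//B3LYP-D3(BJ)/def2-SVP in the gas phase.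

B: All of those start from the reactant at its lowest located minimum. Is there another starting point?

A: The minimum at the reactant end of the path is a starting point of its own, and from there the computed step has a barrier of 37.6 kcal/mol in electronic energy above the minimum at the reactant end of the path at ωB97M-V/def2-TZVP//B3LYP-D3(BJ)/def2-SVP in the gas phase.

B: Where does the step lead?

A: The geometry level shows a reaction energy that comes to -9.9 kcal/mol in electronic energy between the minima at the two ends of the path at B3LYP-D3(BJ)/def2-SVP in the gas phase. The step has a reaction energy that comes to -9.6 kcal/mol in electronic energy between the minima at the two ends of the path at ωB97M-V/def2-TZVP//B3LYP-D3(BJ)/def2-SVP in the gas phase.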